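`F[C:3]1=[CH:9][CH2:1][CH:7]=[CH:4][CH2:10]1`

Notes for later. Fluorine sits on C3, which is bonded directly to C10 and carries the drawn double bond to C9. The other drawn double bond, C4-C7, has hydrogens on both ends. The drawn molecule, `F[C:3]1=[CH:9][CH2:1][CH:7]=[CH:4][CH2:10]1`, has a six-membered ring. Its two methylene carbons are C1 and C10, opposite each other: C1 has C9 and C7 as neighbours, C10 has C3 and C4, so only C10 stands next to the fluorine-bearing carbon. With labels it is `F[C:3]1=[CH:9][CH2:1][CH:7]=[CH:4][CH2:10]1`. The step drawn here, read from left to right, is a loss of dihydrogen from a cyclohexa-1,4-diene to an arene. H1-C1 breaks, C10-H10 breaks and H1-H10 forms, which leaves `Fc1ccccc1` and `[H][H]`.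

What I want to pin down here is what "the barrier" of this one saddle point actually is. How high does it stand above the reactant? How far does that number move with the kind of energy quoted, and how far with the level?

What follows is electronic energy at ωB97M-V/def2-TZVP on geometries from B3LYP-D3(BJ)/def2-SVP in the gas phase wherever nothing else is named, with each barrier counted from the reactant at its lowest located minimum. The starting point is the bare electronic number: the step carries a 53.7 kcal/mol barrier in electronic energy above the reactant at its lowest located minimum at ωB97M-V/def2-TZVP//B3LYP-D3(BJ)/def2-SVP in the gas phase. Next up the ladder is zero-point energy, and with it the step carries a 49.1 kcal/mol barrier in electronic energy with zero-point energy above the reactant at its lowest located minimum at ωB97M-V/def2-TZVP//B3LYP-D3(BJ)/def2-SVP in the gas phase. Thermal terms come next, and the enthalpy version is a 48.6 kcal/mol barrier in enthalpy above the reactant at its lowest located minimum at ωB97M-V/def2-TZVP//B3LYP-D3(BJ)/def2-SVP in the gas phase.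

With harmonic modes the step comes to a 49.7 kcal/mol barrier in free energy (harmonic, 1 atm) above the reactant at its lowest located minimum at ωB97M-V/def2-TZVP//B3LYP-D3(BJ)/def2-SVP in the gas phase. Switching the standard state gives a 49.7 kcal/mol barrier in free energy (harmonic, 1 M) above the reactant at its lowest located minimum at ωB97M-V/def2-TZVP//B3LYP-D3(BJ)/def2-SVP in the gas phase. The free energy of activation is the difference in free energy between the saddle point and the reactant, at a stated temperature and standard state, and it is the quantity a rate expression takes as its barrier. A different treatment of the low modes gives a 49.6 kcal/mol barrier in free energy (low modes after Grimme, 1 atm) above the reactant at its lowest located minimum at ωB97M-V/def2-TZVP//B3LYP-D3(BJ)/def2-SVP in the gas phase, and with the standard state switched again the entry is a 49.6 kcal/mol barrier in free energy (low modes after Grimme, 1 M) above the reactant at its lowest located minimum at ωB97M-V/def2-TZVP//B3LYP-D3(BJ)/def2-SVP in the gas phase.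

The same ladder also comes as shifts, which are worth keeping beside the barriers. Going from electronic energy to electronic energy with zero-point energy at B3LYP-D3(BJ)/def2-SVP in the gas phase lowers the barrier, counted from the reactant at its lowest located minimum, by 4.6 kcal/mol, and going from electronic energy to enthalpy at B3LYP-D3(BJ)/def2-SVP in the gas phase lowers the barrier, counted from the reactant at its lowest located minimum, by 5.1 kcal/mol. Going from electronic energy to free energy (harmonic, 1 atm) at B3LYP-D3(BJ)/def2-SVP in the gas phase lowers the barrier, counted from the reactant at its lowest located minimum, by 4.1 kcal/mol.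

Now keep the geometries and the kind of energy and vary the level. What do the other levels make of this saddle point? On the geometries optimised at B3LYP-D3(BJ)/def2-SVP, the saddle point's and those of the minima on both sides, the barrier in electronic energy above the reactant at its lowest located minimum in the gas phase comes to 50.2 kcal/mol at B3LYP-D3(BJ)/def2-SVP, 50.2 kcal/mol at PBE0-D3(BJ)/def2-SVP, 50.2 kcal/mol at PBE0-D3(BJ)/def2-TZVP and 53.7 kcal/mol at ωB97M-V/def2-TZVP. Start with the functional alone: in electronic energy in the gas phase, the change from B3LYP-D3(BJ)/def2-SVP to PBE0-D3(BJ)/def2-SVP//B3LYP-D3(BJ)/def2-SVP moves the barrier, counted from the reactant at its lowest located minimum, by 0.0 kcal/mol, which counts as about the same. Then the functional and the basis set: in electronic energy in the gas phase, the change from B3LYP-D3(BJ)/def2-SVP to PBE0-D3(BJ)/def2-TZVP//B3LYP-D3(BJ)/def2-SVP moves the barrier, counted from the reactant at its lowest located minimum, by 0.0 kcal/mol, which counts as about the same.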